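One change: the 4-cyanophenyl group on the benzene ring of `N#Cc1ccc(-c2ccc3onc(C(=O)[O-])c3c2)cc1` is replaced by the isopropoxy group in `CC(C)Oc1ccc2onc(C(=O)[O-])c2c1`. Both members start as carboxylate anions with the same fused ring system, and everything else stays as it is. The 4-cyanophenyl reaction, with labels on the reacting atoms: `N#Cc1ccc(-c2cc[c:7]3c(c2)[c:6]([C:2](=[O:1])[O-:10])[n:4][o:9]3)cc1>>N#Cc1ccc(-c2cc[c:7]([O-:9])c([C:6]#[N:4])c2)cc1.[C:2](=[O:1])=[O:10]`. The isopropoxy reaction runs the same way: `CC(C)Oc1cc[c:7]2c(c1)[c:6]([C:2](=[O:1])[O-:10])[n:4][o:9]2>>CC(C)Oc1cc[c:7]([O-:9])c([C:6]#[N:4])c1.[C:2](=[O:1])=[O:10]`.

Reading the labels, two bonds break in the same step. C2-C6 breaks and C2 leaves as carbon dioxide; N4-O9 breaks and the ring opens. C6 and N4 stay attached to the benzene ring, where they end as a cyano group, and O9 stays on C7 and carries the negative charge as drawn. The varied group sits on none of these atoms. Its ring carbon stands para to C7, the carbon that carries O9.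

Open questions. What does a change this remote do to the barrier? Which of the two breaking bonds has come further at the transition state in each member? What charge sits on O9 there? Where does each reaction end?

Convention for the energies: the level is ωB97M-V/def2-TZVP//B3LYP-D3(BJ)/ma-def2-SVP (with p functions on hydrogen) in a conductor-like polarizable continuum model of acetonitrile, the energies are given in electronic energy and a barrier is counted from the reactant at its lowest located minimum, unless something else is named; the geometries were optimised in that medium too. For the barrier itself, going from the 4-cyanophenyl member to the isopropoxy member raises the barrier in electronic energy above the reactant at its lowest located minimum at ωB97M-V/def2-TZVP//B3LYP-D3(BJ)/ma-def2-SVP (with p functions on hydrogen) in a conductor-like polarizable continuum model of acetonitrile by 3.0 kcal/mol, from 27.7 kcal/mol to 30.7 kcal/mol.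

Now the two transition states, and the bond orders are of Wiberg's kind, in the IAO basis and the charges are IAO charges, at B3LYP-D3(BJ)/ma-def2-SVP (with p functions on hydrogen). The varied group stands para to the carbon that holds O9. The bond to look at is N4-O9, with C2-C6 beside it. In the one member, at the transition state of the 4-cyanophenyl member, N4-O9 is further along than C2-C6. In the other, at the transition state of the isopropoxy member, C2-C6 is less advanced than N4-O9.

Next, the atom that ends up with the negative charge: the charge on O9 at the transition state of the 4-cyanophenyl member, -0.50 e, is more positive than that at the transition state of the isopropoxy member, -0.54 e. For the remaining measures at that point, the two members are about the same in the mean share of their change in bond order that the two breaking bonds have made, the charge on C2, the charge on C6, the charge on N4 and the synchronicity, all at the transition state. As for placement along the path, the transition state is central in both members.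

Then the end of the step, with carbon dioxide gone: the reaction energy in electronic energy between the separate, relaxed molecules of the two sides at ωB97M-V/def2-TZVP//B3LYP-D3(BJ)/ma-def2-SVP (with p functions on hydrogen) in a conductor-like polarizable continuum model of acetonitrile for the 4-cyanophenyl member, -23.9 kcal/mol, is lower than that for the isopropoxy member, -19.1 kcal/mol.

One more item, the barriers again: the barrier in electronic energy above the reactant at its lowest located minimum at B3LYP-D3(BJ)/ma-def2-SVP (with p functions on hydrogen) in a conductor-like polarizable continuum model of acetonitrile for the 4-cyanophenyl member, 19.5 kcal/mol, is lower than that for the isopropoxy member, 22.8 kcal/mol.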